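Question: for the addition of `CC(=O)[CH:8]=[N+:2]=[N-:5]` to `C/[CH:9]=[CH:6]/C`, what happens in the step, and what barrier and reaction energy does each level of theory assign to it?

Two bonds have to be made: C8-C9 forms and N5-C6 forms. None of the bonds drawn in the starting molecules is broken outright. C8-N2 drops to a single bond, and C9-C6 drops to a single bond as well. The labelled equation is `CC(=O)[CH:8]=[N+:2]=[N-:5].C/[CH:9]=[CH:6]/C>>CC(=O)[C@H:8]1[N:2]=[N:5][C@@H:6](C)[C@@H:9]1C`. In the first molecule the carbon C8 carries the acetyl group and is joined to N2, which in turn is joined to the terminal nitrogen N5; as drawn, N2 has the positive formal charge and N5 the negative one. In the second molecule the alkene carbons C9 and C6 each carry one methyl group. The product is a ring of five members as drawn, free of formal charges.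

At the saddle point the reacting atoms form a ring of five atoms, and the acetyl carbonyl group is s-trans to the C8-N2 bond. The saddle point and the minima on both sides were optimised at B3LYP-D3(BJ)/def2-SVP, and every other level is a single point on those structures.

How high is the barrier at the level of the geometries? What do the other two levels give for it, and which way does each shift go? As a convention, energies are given in electronic energy at B3LYP-D3(BJ)/def2-SVP in the gas phase, unless something else is named, and a barrier is counted from the separated molecules. The optimisation level yields a barrier in electronic energy above the separated molecules at B3LYP-D3(BJ)/def2-SVP in the gas phase that comes to 16.7 kcal/mol. Beside it stands a reaction energy in electronic energy between the separate, relaxed molecules of the two sides at B3LYP-D3(BJ)/def2-SVP in the gas phase that comes to -27.1 kcal/mol.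

Next comes the second basis set with the functional kept, where the single points yield a barrier in electronic energy above the separated molecules at B3LYP-D3(BJ)/def2-TZVP//B3LYP-D3(BJ)/def2-SVP in the gas phase that comes to 19.6 kcal/mol. Against the starting value, in electronic energy in the gas phase, the change from B3LYP-D3(BJ)/def2-SVP to B3LYP-D3(BJ)/def2-TZVP//B3LYP-D3(BJ)/def2-SVP raises the barrier, counted from the separated molecules, by 3.0 kcal/mol. For the two sides of the equation the same single points give a reaction energy in electronic energy between the separate, relaxed molecules of the two sides at B3LYP-D3(BJ)/def2-TZVP//B3LYP-D3(BJ)/def2-SVP in the gas phase that comes to -21.8 kcal/mol.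

The remaining level is M06-2X/6-311+G(d,p), and the calculation finds a barrier in electronic energy above the separated molecules at M06-2X/6-311+G(d,p)//B3LYP-D3(BJ)/def2-SVP in the gas phase that comes to 19.6 kcal/mol. For the shift, in electronic energy in the gas phase, the change from B3LYP-D3(BJ)/def2-SVP to M06-2X/6-311+G(d,p)//B3LYP-D3(BJ)/def2-SVP raises the barrier, counted from the separated molecules, by 2.9 kcal/mol. The step then has a reaction energy in electronic energy between the separate, relaxed molecules of the two sides at M06-2X/6-311+G(d,p)//B3LYP-D3(BJ)/def2-SVP in the gas phase that comes to -32.4 kcal/mol.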